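In `C[C:3]1=[C:9](F)[CH2:6][N:4]=[N:8][CH2:2]1` the methyl group stands on C3 and the fluorine on C9, the two ends of the ring's carbon-carbon double bond. C9 is bonded to the methylene carbon C6, and C3 to the methylene carbon C2; these two methylene carbons carry the doubly bonded nitrogens N4 and N8. The step as drawn is `C[C:3]1=[C:9](F)[CH2:6][N:4]=[N:8][CH2:2]1>>C[C:3]([C:9](F)=[CH2:6])=[CH2:2].[N:4]#[N:8]`. As drawn, from left to right, this step is a retro-Diels-Alder loss of dinitrogen from a 3,6-dihydropyridazine to a diene. Read from the two sides, C6-N4 and C2-N8 break, C6-C9 and C3-C2 rise to a double bond, C9-C3 drops to a single bond, and N8-N4 ends as the triple bond of dinitrogen.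

The forecaster reasoned that the strong triple bond and the loss of the weak azo unit should both help this step. It expected the two carbon-nitrogen bonds to stretch a good deal before the triple bond forms. The forecaster assumed that even the parent ring would need this stretching, and it judged that the methyl group and the fluorine would lower the barrier only a little. The forecaster concluded that this stretching would set the height of the barrier. The forecaster expected a negative reaction energy, since dinitrogen and a conjugated diene should more than repay the two carbon-nitrogen single bonds.

For the figures that come next, energies are given in electronic energy at ωB97M-V/def2-TZVP//B3LYP-D3(BJ)/def2-SVP in the gas phase, unless something else is named, and a barrier is counted from the reactant at its lowest located minimum. The calculation gives a 13.7 kcal/mol barrier in electronic energy above the reactant at its lowest located minimum at ωB97M-V/def2-TZVP//B3LYP-D3(BJ)/def2-SVP in the gas phase. The blind forecast of 34.0 kcal/mol for the barrier in electronic energy above the reactant at its lowest located minimum at ωB97M-V/def2-TZVP//B3LYP-D3(BJ)/def2-SVP in the gas phase lies 20.3 kcal/mol over the calculated value.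

Other levels can be set beside this one for the same saddle point. On the geometries optimised at B3LYP-D3(BJ)/def2-SVP, the saddle point's and those of the minima on both sides, the barrier in electronic energy above the reactant at its lowest located minimum in the gas phase comes to 10.7 kcal/mol at B3LYP-D3(BJ)/def2-SVP, 9.0 kcal/mol at B3LYP-D3(BJ)/def2-TZVP, 16.5 kcal/mol at ωB97X-D/def2-SVP, 14.6 kcal/mol at ωB97X-D/def2-TZVP and 13.7 kcal/mol at ωB97M-V/def2-TZVP. Each change below starts from the level of the geometries. Going from B3LYP-D3(BJ)/def2-SVP to B3LYP-D3(BJ)/def2-TZVP//B3LYP-D3(BJ)/def2-SVP, in electronic energy in the gas phase, lowers the barrier, counted from the reactant at its lowest located minimum, by 1.6 kcal/mol. In the same way, going from B3LYP-D3(BJ)/def2-SVP to ωB97X-D/def2-SVP//B3LYP-D3(BJ)/def2-SVP, in electronic energy in the gas phase, raises the barrier, counted from the reactant at its lowest located minimum, by 5.9 kcal/mol. Likewise, going from B3LYP-D3(BJ)/def2-SVP to ωB97X-D/def2-TZVP//B3LYP-D3(BJ)/def2-SVP, in electronic energy in the gas phase, raises the barrier, counted from the reactant at its lowest located minimum, by 4.0 kcal/mol.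

The step ends in the diene `C=C(C)C(=C)F` and in `N#N`. For the energy of this change, the calculation has a reaction energy of -37.8 kcal/mol in electronic energy between the minima at the two ends of the path at ωB97M-V/def2-TZVP//B3LYP-D3(BJ)/def2-SVP in the gas phase. Beside it stands a reaction energy of -32.8 kcal/mol in electronic energy between the minima at the two ends of the path at B3LYP-D3(BJ)/def2-SVP in the gas phase. Next comes a reaction energy of -38.9 kcal/mol in electronic energy between the separate, relaxed molecules of the two sides at ωB97M-V/def2-TZVP//B3LYP-D3(BJ)/def2-SVP in the gas phase. The blind forecast of -42.0 kcal/mol for the reaction energy in electronic energy between the separate, relaxed molecules of the two sides at ωB97M-V/def2-TZVP//B3LYP-D3(BJ)/def2-SVP in the gas phase lies 3.1 kcal/mol under the calculated value.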